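Look at this drawing with me and read off the groups on the labelled atoms: `C/C(OC(C)C)=[C:1]1\[CH2:5][C:9](=O)[O:2]1>>CC(OC(C)C)=[C:1]=[CH2:5].O=[C:9]=[O:2]`. The step drawn here, read from left to right, is a loss of carbon dioxide from a 4-alkylidene beta-lactone to an allene. What stands on the left? One molecule, `C/C(OC(C)C)=[C:1]1\[CH2:5][C:9](=O)[O:2]1`, a lactone with a four-membered ring. Its ring atoms are C1, C5, C9 and O2. What sits at each of them? C1 carries a double bond out of the ring, to a carbon bearing a methyl group and an isopropoxy group. C5 is a methylene carbon with two hydrogens. C9 is the carbonyl carbon of the lactone, with its carbonyl oxygen outside the ring, and O2 is the ring oxygen. And on the right? Two molecules: the allene `[CH2:5]=[C:1]=C(C)OC(C)C`, whose central carbon is C1 and whose methylene end is C5, and carbon dioxide, `O=[C:9]=[O:2]`, whose carbon is C9 and one of whose two oxygens is O2. Which bonds are gone on the product side? C5-C9 breaks and O2-C1 breaks, and both of these bonds belong to the ring. Where does the product side show new double bonds? C1-C5 rises to a double bond, and C9-O2 rises to a double bond. The two reaction energies told here are taken between the separate, relaxed molecules of the two sides, as the product side's energy less the reactant side's; a single level serves throughout, B3LYP-D3(BJ)/def2-SVP in the gas phase, for geometries and harmonic frequencies too; in this class one molecule becomes two. For this step the calculation gives a reaction energy of -0.1 kcal/mol in electronic energy and of -3.2 kcal/mol with zero-point energy: its correction is -3.1 kcal/mol. The correction is a change in zero-point energy, the energy that every vibration keeps even at absolute zero: one molecule ends as two, so some vibrations have turned into free motion, and the product side holds less zero-point energy. For the 8,900 computed steps of whatever class in which one molecule becomes two, the largest with 27 non-hydrogen atoms, the middle one of the corrections is -3.7 kcal/mol; four in five stay between -5.0 kcal/mol and -2.4 kcal/mol; where no class is known, the rule by the count of molecules serves: take 3.7 kcal/mol off the electronic reaction energy and keep a margin of 1.3 kcal/mol. Counting this class alone, 62 steps give a median correction of -3.1 kcal/mol, four in five between -3.3 kcal/mol and -2.9 kcal/mol; the step told here stands inside that range. To estimate the reaction energy with zero-point energy of a further step of this class, take 3.1 kcal/mol off its electronic reaction energy and allow a margin of 0.2 kcal/mol (how far that range reaches from its median: at least four in five of the counted steps stay within that margin); it is the correction's spread that the margin measures: how accurate the reaction energy is at this level is another matter. Worked on this step, the rule by the count of molecules gives -3.8 kcal/mol; the calculation has -3.2 kcal/mol; the two lie 0.6 kcal/mol apart, inside the count's margin of 1.3 kcal/mol. The class's rule on this step: -0.1 kcal/mol less 3.1 kcal/mol gives -3.2 kcal/mol, which is the computed value to the tenth; the nearer estimate is the class's.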